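`c1coc([C:9]#[N+:2][CH-:3][C:6]2=[C:7]([CH3:10])CCCC2)c1`

In the reactant the nitrile carbon C9 carries a furan ring, bonded through the ring carbon next to oxygen, and a triple bond links it to N2, which bears the formal positive charge. Next along the chain comes C3, a carbon with one hydrogen and the formal negative charge. C3 is bonded to C6, a member of a six-membered carbon ring, and C6 is joined by a double bond to its ring neighbour C7. The methyl group on C7 is C10, and one of its three hydrogens is H10.

The reaction as drawn is `c1coc([C:9]#[N+:2][CH-:3][C:6]2=[C:7]([CH3:10])CCCC2)c1>>c1coc(/[CH:9]=[N:2]/[CH:3]=[C:6]2/CCCC[C:7]2=[CH2:10])c1`. As drawn, from left to right, this step is a [1,6] shift of hydrogen from a methyl group, cis to the dipole on the far carbon of the vinyl group, to the nitrile carbon of a C-vinyl nitrile ylide, giving a 2-azatriene.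

The chain that links C10 to C9 runs through C7, C6, C3 and N2, six atoms in all. One bond forms and one breaks, and both belong to H10: H10-C10 breaks and H10-C9 forms. Around them the drawing rearranges the chain. C10-C7 rises to a double bond, which leaves a methylene end on the ring. C6-C3 rises to a double bond as well. C7-C6 drops to a single bond, and C9-N2 drops from a triple to a double bond. In the drawn product C9 bears the former H10 beside the furan ring, N2 and C3 carry no formal charge, and the furan ring is drawn unchanged.

The structures leave open the place of the transition state on the path, the height of the barrier and the energy of the step between its two ends. Energies are given in electronic energy at B3LYP-D3(BJ)/def2-SVP in the gas phase and a barrier is counted from the minimum at the reactant end of the path, unless something else is named. Charges are IAO charges and bond orders are Wiberg bond orders in the IAO basis.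

The atom to follow along the path is H10, with C10 on one side and C9 on the other: once 25% of the stretch of the path in which the bonds change lies behind, the electronic energy at B3LYP-D3(BJ)/def2-SVP in the gas phase has come to 6.1 kcal/mol above the minimum at the reactant end of the path; H10-C9 measures 1.88 Å (bond order 0.09), H10-C10 measures 1.12 Å (0.85).

Where does the transition state lie? The transition state is reached at 59% of the stretch of the path in which the bonds change. Is the transition state early, central or late? Early or late is judged here by the bond orders: on average the two forming and breaking bonds have come 45% of their way at the transition state (early under 40%, late over 60%), which makes it central; the place on the way, in per cent of the stretch, is a second measure. Along the path the bonds change in one stage.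

How high is the barrier? The calculation gives a barrier that comes to 10.9 kcal/mol above the minimum at the reactant end of the path, in electronic energy at B3LYP-D3(BJ)/def2-SVP in the gas phase. Beside it stands a barrier that comes to 14.9 kcal/mol above the minimum at the reactant end of the path, in electronic energy at ωB97M-V/def2-TZVP//B3LYP-D3(BJ)/def2-SVP in the gas phase.

H10 is the atom to look at once more, with H10-C9 and H10-C10 in view: once 98% of the stretch of the path in which the bonds change lies behind, the electronic energy at B3LYP-D3(BJ)/def2-SVP in the gas phase has come to 1.6 kcal/mol below the minimum at the reactant end of the path; H10-C9 measures 1.10 Å (bond order 0.86), H10-C10 measures 2.00 Å (0.05). The point at 98% of that stretch is not the path's end: its energy stands 11.3 kcal/mol above the minimum at the product end of the path. The step comes out with a reaction energy of -12.9 kcal/mol between the minima at the two ends of the path, in electronic energy at B3LYP-D3(BJ)/def2-SVP in the gas phase.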